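`O[C@@H]1[C@@H]2C[N:4]2[CH2:9]1`

Two bonds carry this step, N4-H9 and C9-H9; read them off the reaction as drawn: `O[C@@H]1[C@@H]2C[N:4]2[CH2:9]1>>O[C@@H]1[C@@H]2C[NH+:4]2[CH-:9]1`. The class of this step gathers steps that start from one molecule, drawn from two public data sets and recomputed alike, in each of which, as here, a hydrogen-nitrogen bond forms and a carbon-hydrogen bond breaks. Membership goes by the changing bonds and by which of them share an atom, not by what else the molecule bears; the largest member has 9 non-hydrogen atoms.

What are you looking at? The reactant is a small bicyclic amine with five ring atoms: a three-membered ring and a four-membered ring share one carbon-nitrogen edge, and a hydroxyl group stands on a carbon of the four-membered ring. Where does the nitrogen sit? N4 is the shared nitrogen, bonded to three carbons: the shared ring carbon, C9 and a methylene carbon, and you find no hydrogen on it. What about C9? It is a second methylene carbon, bonded to N4 and to the carbon that bears the hydroxyl group, and H9 is one of its two hydrogens. Now watch H9. C9-H9 breaks and N4-H9 forms, and you see the hydrogen pass between two atoms already bonded to each other. What is new in the product? N4 now bears the former H9 as a fourth substituent and a formal positive charge, while C9 bears one hydrogen and a formal negative charge.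

The geometries come from B3LYP-D3(BJ)/def2-SVP; the barriers, electronic energies in the gas phase, count from the minimum at the reactant end of the path. The barrier of this step: 86.7 kcal/mol at B3LYP/def2-SVP; 86.5 kcal/mol at B3LYP-D3(BJ)/def2-SVP; the move, -0.2 kcal/mol. In its class, 223 steps computed alike, the same change comes to -0.2 kcal/mol in the median and to between -0.6 kcal/mol and +0.2 kcal/mol in eight of ten: this step lies inside that span. In the median the class hardly moves, by -0.2 kcal/mol: what matters is the allowance; take the barrier at B3LYP/def2-SVP of a next step computed alike and add the median of its class; the barrier at B3LYP-D3(BJ)/def2-SVP should lie within 0.4 kcal/mol of that: eight of ten or more of the counted steps lay inside. Taken as it is, this step's barrier at B3LYP/def2-SVP misses the one at B3LYP-D3(BJ)/def2-SVP by 0.2 kcal/mol; adding the median gives 86.5 kcal/mol and leaves 0.0 kcal/mol: within the allowance. This step is itself among the 223 steps counted.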